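Which bonds have to be made and broken in `[CH:4]#[N+:2][NH-:6].C[C:8]#[C:5]c1ccc(Br)cc1>>C[c:8]1[nH:6][n:2][cH:4][c:5]1-c1ccc(Br)cc1`, and how high is the barrier to doing it?

Two bonds have to be made, C4-C5 and N6-C8, and the triple bonds C4-N2 and C5-C8 each become double bonds. The step drawn here, read from left to right, is a 1,3-dipolar cycloaddition of a nitrile imine to an alkyne.

Start with the nitrile imine, a chain of three atoms. C4 is its carbon end and bears one hydrogen. N2 stands in the middle, triple-bonded to C4, and carries the formal positive charge. N6 is the other end, singly bonded to N2, and bears one hydrogen and the formal negative charge. The alkyne has different groups on its two carbons: C8 bears a methyl group, and C5 bears a phenyl ring with a bromine para to the alkyne. The carbon end of the chain joins C5, and the nitrogen end joins C8. What is new in the product is a five-membered pyrazole ring free of formal charges, in which C4 and N6 each bear a hydrogen, C5 the bromophenyl ring and C8 the methyl group.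

Counted from the complex of the two partners: electronic energies, gas phase, geometries from B3LYP-D3(BJ)/def2-SVP throughout. Between B3LYP-D3(BJ)/def2-SVP and B3LYP-D3(BJ)/def2-TZVP this step's barrier moves by +0.5 kcal/mol: from 14.6 kcal/mol to 15.1 kcal/mol. The median move among 121 steps of its class computed alike is +0.8 kcal/mol; between 0.0 kcal/mol and +1.2 kcal/mol fall eight of ten moves: this step lies inside that span. For a next step of this class computed alike, add the class's median to its barrier at B3LYP-D3(BJ)/def2-SVP and allow 0.8 kcal/mol either way for the barrier at B3LYP-D3(BJ)/def2-TZVP: among the steps counted the allowance covered eight of ten or more. The bare distance between this step's two barriers is 0.5 kcal/mol; the sum comes to 15.4 kcal/mol with the median, 0.3 kcal/mol away: within the allowance. The 121 steps counted do not include this step.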